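The structures in `C[C:5]([C-:8](C#N)[N+:3](C1OCCO1)=[CH2:6])=[O:4]>>C[C:5]1=[C:8](C#N)[N:3](C2OCCO2)[CH2:6][O:4]1` place a methylene end, C6, on the positively charged nitrogen N3. N3 also bears a saturated five-membered ring with two oxygens, and its third neighbour is the negatively charged C8. C8 carries a cyano group and an acetyl group; within that acetyl group, C5 holds a methyl group and the carbonyl oxygen O4. The step drawn here, read from left to right, is a ring closure of an acyl azomethine ylide to a 4-oxazoline. The product carries a new five-membered ring. One bond forms, C6-O4, and none breaks. Around it, the drawing redistributes the remaining bonds: N3-C6 drops to a single bond, C5-O4 drops to a single bond, and C8-C5 rises to a double bond.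

What the drawing leaves open is the course of these changes. How long is the new bond at the saddle point, and how far has it come? Where do the three neighbouring bonds stand at that point? The bond orders are of Wiberg's kind, in the IAO basis and the charges are IAO charges, at B3LYP-D3(BJ)/def2-SVP.

The optimised transition state has a single imaginary frequency of 251i cm-1. The new bond appears there with C6-O4 measuring 2.08 Å at the transition state, on the way to C6-O4 measuring 1.45 Å at the product end of the path. Across the ring atoms, the calculation finds a C6-O4 bond order of 0.35 at the transition state. The neighbouring bonds show a C8-C5 bond order of 1.31, an N3-C6 bond order of 1.46 and a C5-O4 bond order of 1.48. C6-O4 has made 31% of its change in bond order, and this is an early transition state. As for the course of the path, the path has a single stage.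

How do the charges on the two atoms of the new bond stand at the saddle point, beside those of the reactant? For the methylene carbon, the calculation has -0.18 e on C6 at the reactant end of the path and -0.03 e on C6 at the transition state. For the oxygen, the pair is -0.47 e on O4 at the reactant end of the path and -0.44 e on O4 at the transition state.

How high is the climb to this point, and where does the step end? Unless something else is named, an energy here is an electronic energy at ωB97M-V/def2-TZVP on geometries from B3LYP-D3(BJ)/def2-SVP in the gas phase and a barrier is counted from the reactant at its lowest located minimum. For the climb, the calculation gives a barrier of 4.6 kcal/mol in electronic energy above the reactant at its lowest located minimum at ωB97M-V/def2-TZVP//B3LYP-D3(BJ)/def2-SVP in the gas phase. For the end of the step, it finds a -16.0 kcal/mol reaction energy in electronic energy between the reactant and the product, each at its lowest located minimum at ωB97M-V/def2-TZVP//B3LYP-D3(BJ)/def2-SVP in the gas phase.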